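What sits on the reacting atoms of `C/[CH:9]=[CH:5]/[CH:7]=[CH2:4].O=C[C:1](Cl)=[CH2:8]>>C[C@@H:9]1[CH:5]=[CH:7][CH2:4][C@@:1](Cl)(C=O)[CH2:8]1`? C1 carries a chlorine and a formyl group, and C8 beside it is a plain methylene end. In the other partner, C9 carries a methyl group, C4 is a methylene end, and C5 and C7 lie between them.

As drawn, from left to right, this step is a Diels-Alder reaction.

Which bonds have to change? C4-C1 and C9-C8 form. C1-C8, C4-C7 and C5-C9 each drop to a single bond, while C7-C5 rises to a double bond. At the transition state the reacting atoms form a ring of six atoms; the path is exo, with formyl as the reference group, and s-cis.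

What should the barrier be? The forecaster reasoned that the chlorine and the aldehyde group on C1 would pull electron density out of the double bond. It expected the methyl group on C9 to push density into the diene, and it judged the pairing well matched. The forecaster argued that the orbital polarization would prefer the other pairing of the ends, so this orientation should sit a little higher.

And what should the step release? The forecaster reasoned that two pi bonds would become two sigma bonds in a six-membered ring, and it expected the step to run downhill. It expected the new quaternary carbon and the methyl group on C9 to make the release a bit smaller.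

Before any number, the terms must be fixed: here the level is ωB97M-V/def2-TZVP//B3LYP-D3(BJ)/def2-SVP in the gas phase, energies are told in electronic energy and a barrier is measured from the separated molecules, save where something else is named. The saddle point then stands at a 16.5 kcal/mol barrier in electronic energy above the separated molecules at ωB97M-V/def2-TZVP//B3LYP-D3(BJ)/def2-SVP in the gas phase. The blind forecast of 17.5 kcal/mol for the barrier in electronic energy above the separated molecules at ωB97M-V/def2-TZVP//B3LYP-D3(BJ)/def2-SVP in the gas phase came out 1.0 kcal/mol too high, which counts as a hit.

Is that the barrier a reader needs? The first correction brings an 18.5 kcal/mol barrier in electronic energy with zero-point energy above the separated molecules at ωB97M-V/def2-TZVP//B3LYP-D3(BJ)/def2-SVP in the gas phase. The next one brings a 17.6 kcal/mol barrier in enthalpy above the separated molecules at ωB97M-V/def2-TZVP//B3LYP-D3(BJ)/def2-SVP in the gas phase.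

The free energy of activation is the difference in free energy between the saddle point and its starting point, at a chosen temperature and standard state. The calculation has a 31.7 kcal/mol barrier in free energy (harmonic, 1 atm) above the separated molecules at ωB97M-V/def2-TZVP//B3LYP-D3(BJ)/def2-SVP in the gas phase. Does the handling of the low modes change that? The answer is a 32.1 kcal/mol barrier in free energy (low modes after Grimme, 1 atm) above the separated molecules at ωB97M-V/def2-TZVP//B3LYP-D3(BJ)/def2-SVP in the gas phase. And the standard state? The harmonic route arrives at a 29.8 kcal/mol barrier in free energy (harmonic, 1 M) above the separated molecules at ωB97M-V/def2-TZVP//B3LYP-D3(BJ)/def2-SVP in the gas phase. The route after Grimme arrives at a 30.3 kcal/mol barrier in free energy (low modes after Grimme, 1 M) above the separated molecules at ωB97M-V/def2-TZVP//B3LYP-D3(BJ)/def2-SVP in the gas phase.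

What happens if the geometries stay and the method changes? On the geometries optimised at B3LYP-D3(BJ)/def2-SVP, the saddle point's and those of the minima on both sides, the barrier in electronic energy above the separated molecules in the gas phase comes to 9.8 kcal/mol at B3LYP-D3(BJ)/def2-SVP, 9.5 kcal/mol at B3LYP-D3(BJ)/6-31G(d), 12.5 kcal/mol at M06-2X/6-31G(d), 15.3 kcal/mol at ωB97X-D/6-311+G(d,p) and 16.5 kcal/mol at ωB97M-V/def2-TZVP.

The first comparison keeps the functional: set against B3LYP-D3(BJ)/def2-SVP, B3LYP-D3(BJ)/6-31G(d)//B3LYP-D3(BJ)/def2-SVP moves the barrier, counted from the separated molecules, by 0.3 kcal/mol: the two values count as about the same; both barriers are in electronic energy in the gas phase. A second comparison changes it: set against B3LYP-D3(BJ)/def2-SVP, M06-2X/6-31G(d)//B3LYP-D3(BJ)/def2-SVP raises the barrier, counted from the separated molecules, by 2.7 kcal/mol; both barriers are in electronic energy in the gas phase. The third runs likewise: set against B3LYP-D3(BJ)/def2-SVP, ωB97X-D/6-311+G(d,p)//B3LYP-D3(BJ)/def2-SVP raises the barrier, counted from the separated molecules, by 5.5 kcal/mol; both barriers are in electronic energy in the gas phase.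

Where does the step lead? The path ends with a reaction energy of -40.0 kcal/mol in electronic energy between the minima at the two ends of the path at ωB97M-V/def2-TZVP//B3LYP-D3(BJ)/def2-SVP in the gas phase. The geometry's own level has a reaction energy of -35.8 kcal/mol in electronic energy between the minima at the two ends of the path at B3LYP-D3(BJ)/def2-SVP in the gas phase. The separated molecules show a reaction energy of -47.1 kcal/mol in electronic energy between the separate, relaxed molecules of the two sides at ωB97M-V/def2-TZVP//B3LYP-D3(BJ)/def2-SVP in the gas phase. The blind forecast of -38.0 kcal/mol for the reaction energy in electronic energy between the separate, relaxed molecules of the two sides at ωB97M-V/def2-TZVP//B3LYP-D3(BJ)/def2-SVP in the gas phase came out 9.1 kcal/mol too high.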